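`[cH:3]1[cH:10][n:8][n:2][cH:7][n:9]1.C/[CH:1]=[CH:11]/[N+](=O)[O-]`

Two bonds have to be made, C10-C11 and C7-C1, and none has to be broken outright: `[cH:3]1[cH:10][n:8][n:2][cH:7][n:9]1.C/[CH:1]=[CH:11]/[N+](=O)[O-]>>C[C@H:1]1[C@H:7]2[N:2]=[N:8][C@H:10]([CH:3]=[N:9]2)[C@@H:11]1[N+](=O)[O-]`. The other changes are changes of order. C11-C1 drops to a single bond. N8-N2 rises to a double bond, and so does C3-N9. In the product C10-N8, N2-C7, C7-N9 and C3-C10 are all drawn as single bonds.

Check the partners atom by atom. The ring `[cH:3]1[cH:10][n:8][n:2][cH:7][n:9]1` has six members, three of them nitrogen: N2, N8 and N9. Its carbons are C3, C7 and C10. C7 and C10 stand opposite each other, with N2 and N8 between them on one side and N9 and C3 on the other. The alkene `C/[CH:1]=[CH:11]/[N+](=O)[O-]` carries a methyl group on C1 and a nitro group on C11. C7 takes C1 and C10 takes C11, so the product `C[C@H:1]1[C@@H:7]2[N:9]=[CH:3][C@@H:10]([N:8]=[N:2]2)[C@@H:11]1[N+](=O)[O-]` has C7 and C10 as bridgeheads, joined by three bridges of two atoms each: N2 and N8, N9 and C3, C1 and C11. As drawn, from left to right, this step is a Diels-Alder reaction of an azine with an alkene or allene.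

A name is one thing, the path another, and every number needs its terms stated. Unless the sentence names something else, read every energy as electronic energy at B3LYP-D3(BJ)/def2-SVP in the gas phase and every barrier as measured from the complex of the two partners. The charges are IAO charges and the bond orders are of Wiberg's kind, in the IAO basis.

Now to the atoms, taking nothing on trust. How far apart stand C10 and C11, and C7 and C1, on the climb? 23% into the stretch of the path in which the bonds change, the electronic energy at B3LYP-D3(BJ)/def2-SVP in the gas phase stands at 17.1 kcal/mol above the complex of the two partners; C10-C11 is 2.43 Å long (bond order 0.12), C7-C1 is 2.40 Å long (0.13).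

How high is the barrier that these four atoms have to pass? The answer in the calculation is a 25.3 kcal/mol barrier in electronic energy above the complex of the two partners at B3LYP-D3(BJ)/def2-SVP in the gas phase. Beside it stands a 27.0 kcal/mol barrier in electronic energy above the complex of the two partners at ωB97M-V/def2-TZVP//B3LYP-D3(BJ)/def2-SVP in the gas phase.

Where on the path does that transition state lie? 55% of the stretch of the path in which the bonds change lies before the transition state. Judged by how far the bond changes have come at the transition state, 44% on average (under 40% early, over 60% late), the transition state is central; the per cent of the stretch says where it lies on the way, which is another measure.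

And C10-C11 against C7-C1: does one bond wait for the other? Along the path C7-C1 and C10-C11 change together. Along the path the bonds change in one stage. At what point of the stretch is each of the two half changed? C7-C1 is half changed at 58% of the stretch of the path in which the bonds change, and C10-C11 is half changed at 59% of that stretch. Is the pair level at the transition state itself? C7-C1 and C10-C11 are about equally far along at the transition state.

What are C10-C11 and C7-C1 like beyond the transition state? 76% into the stretch of the path in which the bonds change, the electronic energy at B3LYP-D3(BJ)/def2-SVP in the gas phase stands at 17.5 kcal/mol above the complex of the two partners; C10-C11 is 1.91 Å long (bond order 0.68), C7-C1 is 1.87 Å long (0.70). The path goes on beyond the point at 76% of that stretch: the energy there is still 22.3 kcal/mol above the minimum at the product end of the path. For the whole step the calculation gives a -4.8 kcal/mol reaction energy in electronic energy between the minima at the two ends of the path at B3LYP-D3(BJ)/def2-SVP in the gas phase. For steps of this kind the more reliable ωB97M-V/def2-TZVP puts the reaction energy about 6 kcal/mol lower than B3LYP-D3(BJ)/def2-SVP does, which would make it about -11 kcal/mol for this step.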